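On sight of `c1(c[cH:10][cH:7][cH:9][c:5]1[O:4][CH2:6][CH:11]=[CH2:2])C(=O)NNC(c1c(cccc1)S)=O>>O=C(NNC(c1c(cccc1)S)=O)C1=C[CH:10]=[CH:7][C@@H:9]([CH2:2][CH:11]=[CH2:6])[C:5]1=[O:4]` the forecaster thought of an allyl group that would shift from O4 to the free ring carbon C9. It reasoned that the ring would stop being aromatic in the product, so the barrier should come close to that of the parent allyl aryl ether. The forecaster assumed a contact between the amide hydrogen and O4 in the reactant. That contact should strengthen at the saddle point and cancel the gain in the reactant. The forecaster argued that the acyl group on the other ortho carbon might slightly ease cleavage of the carbon-oxygen bond. The thiol-bearing ring should do nothing of note. The forecaster concluded that the barrier should lie slightly below that of the unsubstituted ether.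

The forecaster pictured a somewhat dissociative saddle point. The breaking of C6-O4 should go further there than the forming of C2-C9. It reasoned that C9 would have to give up aromatic character, and that this should keep the forming bond long.

What can be trusted before any energy is known? Only the drawing. In the reactant C6 is bonded to O4, and O4 to the ring carbon C5. In the product C2 is bonded to the ring carbon C9, the C2-C11 double bond has become single, C6 is a terminal methylene double-bonded to C11, and O4 is a carbonyl oxygen on C5. One bond forms, C2-C9, and one breaks, C6-O4. As drawn, the step is the Claisen rearrangement of an allyl aryl ether.

How large is the barrier, then? The geometries and energies were taken from OrbMol v2 (a neural network potential). The scale is gas-phase electronic energy, from the minimum on the reactant side, unless noted. For this step the calculation returns a barrier of 33.5 kcal/mol. The blind forecast of 35.0 kcal/mol for the barrier lies 1.5 kcal/mol over the calculated value. One starting conformer lies behind the barrier.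

What is the energy balance between the two sides? The computed step has a reaction energy that comes to 7.6 kcal/mol from one end of the path to the other.

Next come the bonds around the reacting atoms. The Wiberg bond orders were computed with GFN2-xTB. Around the ring one finds a C5-C9 bond order of 1.20 at the saddle point, a C9-C7 bond order of 1.28 and a C7-C10 bond order of 1.57. At O4 and along the allyl chain stand an O4-C5 bond order of 1.42, a C11-C6 bond order of 1.49 and a C2-C11 bond order of 1.46. Two bonds remain, the one that forms and the one that breaks. Their values are a C2-C9 bond order of 0.33 and a C6-O4 bond order of 0.30.

What does the breaking bond measure? The optimised structures have C6-O4 at 1.45 Å at the path's reactant end and C6-O4 measuring 2.11 Å in the transition state. The guess of 2.10 Å for C6-O4 is 0.01 Å shorter than the calculated value.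

And the forming bond? The computed geometries offer C2-C9 measuring 1.57 Å at the product end and C2-C9 measuring 2.19 Å in the transition state. The guess of 2.35 Å for C2-C9 is 0.16 Å longer than the calculated value. The potential mimics ωB97M-V with def2-TZVPD. The energy of the saddle point was lowered by three tenths of a kcal/mol, to match DFT on similar steps.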